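The bonds to be made and the double bonds to be given up lie between the labelled atoms of `CC(C)/[CH:8]=[S+:9]/[O-:7].C/[CH:2]=[CH:5]/OC(F)(F)F>>CC(C)[C@@H:8]1[S:9][O:7][C@H:2](C)[C@H:5]1OC(F)(F)F`. As drawn, from left to right, this step is a 1,3-dipolar cycloaddition of a sulfine (a thiocarbonyl oxide) to an alkene.

The sulfine `CC(C)/[CH:8]=[S+:9]/[O-:7]` is a chain of three atoms, C8, S9 and O7. C8 carries one hydrogen and an isopropyl group and is doubly bonded to S9; S9 carries a formal positive charge and is singly bonded to O7, which carries a formal negative charge. As drawn, the isopropyl group and O7 stand trans across C8-S9. The alkene `C/[CH:2]=[CH:5]/OC(F)(F)F` has its double bond between C2 and C5. C2 carries a methyl group and one hydrogen; C5 carries a trifluoromethoxy group and one hydrogen, and the methyl and trifluoromethoxy groups stand trans across C5-C2 as drawn. The three fluorines are on the carbon beyond the ether oxygen, and that oxygen is the atom bonded to C5. Two bonds form in this step: C8-C5 and O7-C2, so each end of the three-atom chain meets one end of the alkene. C8-S9 drops to a single bond, and C5-C2 drops to a single bond. At the saddle point the reacting atoms form a ring of five atoms, in the endo arrangement. Endo and exo go by the alkene's methyl group here, and not by its ether group. What is new in the product `CC(C)[C@@H:8]1[S:9][O:7][C@H:2](C)[C@H:5]1OC(F)(F)F` is a saturated five-membered ring, closed by C8-C5 and O7-C2, with sulfur and oxygen as neighbours in it and a formal charge on neither. C8 now bears the isopropyl group, C2 the methyl group and C5 the trifluoromethoxy group, and each of these three carbons is a stereocentre as drawn.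

Barriers from the separated molecules, in electronic energy, in the gas phase, on geometries optimised at B3LYP-D3(BJ)/def2-SVP. 8.3 kcal/mol at B3LYP-D3(BJ)/def2-SVP, 19.6 kcal/mol at ωB97M-V/def2-TZVP: this step's barrier moves by +11.3 kcal/mol between the two. That move has a median of +11.7 kcal/mol in its class (423 steps computed alike) and runs from +10.7 kcal/mol to +12.6 kcal/mol in eight of ten: this step lies inside that span. The barrier at B3LYP-D3(BJ)/def2-SVP with the class's median added came within 1.0 kcal/mol of the barrier at ωB97M-V/def2-TZVP in eight of ten or more of these steps: allow for as much on a next step of the class. On this step itself 8.3 kcal/mol with the median added gives 20.0 kcal/mol, 0.4 kcal/mol from the 19.6 kcal/mol at ωB97M-V/def2-TZVP: within that allowance.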